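A: Two bonds have to change in `c1(cccc2n(c(=O)oc12)C[C:3](=O)[O-:6])-c1ccc(C(F)(F)F)cc1.C[CH2:4][Br:5]>>c12n(c(oc1c(ccc2)-c1ccc(cc1)C(F)(F)F)=O)C[C:3](=O)[O:6][CH2:4]C.[Br-:5]`: O6-C4 forms and C4-Br5 breaks.

B: What do the reactants bring to those bonds?

A: O6 is bonded to C3 in the substrate and carries the formal negative charge. C4 is the methylene carbon of the bromoethane, bonded to Br5 and to a methyl group. In the product, O6 links C3 and C4 in an ethyl ester, and Br5 stands alone as bromide. The change drawn is an SN2 attack on an alkyl halide by a carboxylate.

B: How high is the barrier, then? And when someone quotes that number, which kind of energy and which zero do they mean?

A: To fix the terms, barriers count from the isolated molecules, in gas-phase electronic energy, if nothing else is said. Both energies and geometries are those of the neural network potential OrbMol v2. In the calculation this step has a barrier of 4.8 kcal/mol in electronic energy above the separate molecules. The path was traced from a single starting conformer.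

B: That is the bare electronic number. What happens when we change the kind of energy?

A: The barrier from the separated molecules rises by 13.6 kcal/mol as free energy (298 K, 1 atm, low modes treated after Grimme) replaces electronic energy.

B: What does the treatment of low modes after Grimme do?

A: It places the entropy of each vibration between that of a harmonic oscillator and that of a free rotor, the softer vibrations closer to the rotor, while zero-point energy and enthalpy stay harmonic.

B: Where does the step stand on that kind of energy?

A: The calculation assigns it a barrier of 18.4 kcal/mol in free energy above the separate molecules.

B: Now the zero. Where else can the count begin, and how far away does that put us?

A: The electronic barrier is 12.7 kcal/mol higher from the two partners' complex than from the isolated molecules.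

B: What are the numbers on that second zero?

A: There the step has a barrier of 17.5 kcal/mol in electronic energy above the complex of both partners. Its free-energy counterpart is a barrier of 18.0 kcal/mol in free energy above the two partners' complex. The potential stands in for ωB97M-V in def2-TZVPD.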